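Which bonds change in the step `C/[CH:4]=[CH:6]\[CH:5]=[C:2](\C)O>>C[CH:4]1[CH:6]=[CH:5][C:2]1(C)O`, and how far, and which way, is its barrier corrected? As drawn, C2 carries a hydroxyl group and a methyl group, C4 carries a methyl group and a hydrogen, and C5 and C6, the two inner carbons of the chain, carry one hydrogen each. A carbon-carbon bond forms, a carbon-carbon single bond becomes a double bond and two carbon-carbon double bonds become single bonds: this step and the other members of its class, steps that start from one molecule, taken from a public data set and computed anew, share this pattern of bonds. For the class it counts which bonds change and which of them share an atom, nothing else in the molecule; no member has more than 10 non-hydrogen atoms. The reactant is an open-chain conjugated dienol: C2 and C5 share one double bond, C5 and C6 are joined by a single bond, and C6 and C4 share the other double bond. The hydroxyl group stands directly on the double bond C2-C5, so this end of the molecule is an enol. C2 and C4 are the two ends of the diene, and no bond joins them in the reactant. In the step, C2-C4 forms between these two ends. C2-C5 drops to a single bond, C6-C4 drops to a single bond, and C5-C6 rises to a double bond. The product is a cyclobutene with a new four-membered ring, whose one double bond is C5-C6; C2 and C4 are now saturated ring carbons, and C2 is a tertiary alcohol carbon. In this class one molecule passes through the saddle point; level, geometries and harmonic frequencies: B3LYP-D3(BJ)/def2-SVP, gas phase; both barriers count from the minimum at the reactant end of the path. The zero-point energy is the vibrational energy left at absolute zero; the saddle point's share less the starting point's is added to the electronic barrier. For this step the calculation gives 57.5 kcal/mol in electronic energy and 55.7 kcal/mol with zero-point energy: its correction is -1.8 kcal/mol. In the 344 steps counted for this class the median correction is -1.3 kcal/mol, four in five from -1.8 kcal/mol to -0.8 kcal/mol; this step's correction lies at the lower end of that range. On a further step of the class take 1.3 kcal/mol off the electronic barrier and keep a margin of 0.5 kcal/mol: that held in at least four of five counted steps. On this step the rule predicts 56.2 kcal/mol, the calculation finds 55.7 kcal/mol, 0.5 kcal/mol away, inside the margin.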